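`[CH:6]#[N+:8][CH2-:5].N#CC[CH:7]=[CH2:4]>>N#CC[C@H:7]1[CH:6]=[N:8][CH2:5][CH2:4]1`

`[CH:6]#[N+:8][CH2-:5].C=CC[CH:7]=[CH2:4]>>C=CC[C@H:7]1[CH:6]=[N:8][CH2:5][CH2:4]1`

Each of the two reactions drawn here, read from left to right, is a 1,3-dipolar cycloaddition of a nitrile ylide to an alkene.

Both members start from the same nitrile ylide, a three-atom chain that runs from the terminal carbon C6 through the positively charged N8 to the negatively charged methylene carbon C5. Its partner in both is a terminal alkene with the double bond between C7 and C4. The same changes are drawn in both members: C6-C7 forms, C5-C4 forms, and C7-C4 drops to a single bond, while the carbon-nitrogen triple bond of the ylide becomes a double bond. The one group that is changed sits directly on C7, an atom that gains a bond: the cyanomethyl member carries a cyanomethyl group there, with its cyano group one carbon away from C7, and the allyl member carries an allyl group, with its own terminal double bond. Each of these groups is drawn unchanged in the product. Each product is a five-membered cyclic imine bearing that group on the ring carbon next to the imine carbon.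

The geometries come from the gas phase for both media; the barriers are given in electronic energy, all of them at B3LYP-D3(BJ)/def2-SVP; both members' barriers are counted from the separated molecules; gaps of 1.0 kcal/mol or less are left uncalled. The barriers in the gas phase are 2.4 kcal/mol for the cyanomethyl member and 5.5 kcal/mol for the allyl member; the gap is 3.1 kcal/mol, and the lower barrier is the cyanomethyl member's. In a conductor-like polarizable continuum model of toluene the calculation gives 4.0 kcal/mol for the cyanomethyl member and 6.6 kcal/mol for the allyl member; the cyanomethyl member's is the lower by 2.6 kcal/mol. Between the gas phase and the conductor-like model of toluene the two barriers move by +1.6 kcal/mol (the cyanomethyl member) and +1.1 kcal/mol (the allyl member): the gap (the allyl member's barrier less the cyanomethyl member's) goes from +3.1 kcal/mol to +2.6 kcal/mol and so moves by 0.5 kcal/mol. Over 84 counted pairs, made of 96 reactions of this class, the sizes of the moves have these medians: 1.1 kcal/mol for a barrier, 0.3 kcal/mol for a gap; for eight of ten gaps the move is 0.5 kcal/mol or less; where the gap is called in the gas phase, in 57 pairs, the order holds in the conductor-like model of toluene in 55, turns in none and is too close to call in 2; the class's count takes in this pair too. Should a further pair of this class come up, carry the gap over from the gas phase to the conductor-like model of toluene unchanged and allow 0.5 kcal/mol, which covers eight cases of ten; a barrier by itself moves by 1.1 kcal/mol in the median, at least twice as far as a gap (0.3 kcal/mol); the 0.5 kcal/mol comes from the spread of the gaps' moves and says nothing of the error of the continuum model. The gap of this pair moves by 0.5 kcal/mol, which lies within the 0.5 kcal/mol that covers eight cases of ten; the pair's order holds: the cyanomethyl member has the lower barrier in the gas phase and in the conductor-like model of toluene.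

How often such an estimate holds was counted on some computed cases of the class; for further cases it may hold less often.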